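What can be said from two drawn molecules alone? The forecaster thought at once of a ring closure in a single event, with the diazo compound and the alkyne each giving two ends to a new ring. The forecaster reasoned that the diazo carbon should be the nucleophilic end of its molecule, and that it would seek the unsubstituted terminus of the alkyne. It reasoned that the thienyl ring could steady whatever develops on the neighbouring alkyne carbon, and that the terminal nitrogen should be the weaker nucleophile. The nitrogen-carbon contact was therefore expected to be the longer of the two at the saddle point. For the barrier, the forecaster argued that the two alkyl groups should make the diazo compound reactive, while the alkyne was thought to be an ordinary partner. It expected the substitution at the diazo carbon to add something to the climb. The forecaster judged that a strongly energy-releasing reaction with both contacts still long should have its saddle point near the reactant side.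

Before any number, what has to be fixed is who is who: partner A is `CC[C:3](C)=[N+:4]=[N-:5]`, which bears C3, N4 and N5, and partner B is `[CH:2]#[C:1]c1cccs1`, which bears C1 and C2. As drawn, C3-C2 forms and N5-C1 forms, and the product holds a ring of five atoms with the ethyl and methyl groups on C3 and the thienyl group on C1.

Which geometry does the saddle point have? That has to be known before an energy means anything. The optimised structure, whose reacting atoms form a ring of five, carries a single imaginary frequency of 414i cm-1, and the path runs in one stage. The carbon-carbon contact comes up for inspection now, and the optimised saddle point has a C3-C2 distance of 2.22 Å at the transition state. The forecast of 2.25 Å for C3-C2 came out 0.03 Å too long, which counts as a hit. What of the contact at the nitrogen end? There the structure shows an N5-C1 distance of 2.45 Å. On this distance, the forecast of 2.65 Å for N5-C1 came out 0.20 Å too long. For scale, the ring as finished has a C3-C2 distance of 1.50 Å at the product end of the path and an N5-C1 distance of 1.44 Å.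

A distance alone does not tell how much bonding is present, so a measure of bonding is needed, and its definition has to be stated: bond orders are Wiberg bond orders in the IAO basis and charges are IAO charges, at B3LYP-D3(BJ)/def2-SVP. By that measure, C3-C2 has made 29% of its change in bond order at the transition state, and N5-C1 has made 19% of its change in bond order. Over the pair, the two forming bonds have made 24% of their change in bond order on average. Where on the path does that place the saddle point? The blind forecast that the transition state would be early holds: this is an early transition state.

What remains is the height of the climb, and a height needs a convention: the level is ωB97M-V/def2-TZVP//B3LYP-D3(BJ)/def2-SVP in the gas phase and the energies are given in electronic energy, unless something else is named; a barrier is counted from the separated molecules. How much does the answer depend on the functional and basis chosen? With a smaller basis the calculation returns a 6.9 kcal/mol barrier in electronic energy above the separated molecules at B3LYP-D3(BJ)/def2-SVP in the gas phase. A different range-separated functional yields a 13.0 kcal/mol barrier in electronic energy above the separated molecules at ωB97X-D/def2-TZVP//B3LYP-D3(BJ)/def2-SVP in the gas phase. Beyond the saddle point the ring closure ends with a reaction energy of -61.6 kcal/mol in electronic energy between the separate, relaxed molecules of the two sides at ωB97M-V/def2-TZVP//B3LYP-D3(BJ)/def2-SVP in the gas phase. The value to be judged is a 10.4 kcal/mol barrier in electronic energy above the separated molecules at ωB97M-V/def2-TZVP//B3LYP-D3(BJ)/def2-SVP in the gas phase. Set against that figure, the blind forecast of 14.0 kcal/mol for the barrier in electronic energy above the separated molecules at ωB97M-V/def2-TZVP//B3LYP-D3(BJ)/def2-SVP in the gas phase came out 3.6 kcal/mol too high.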